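Notes on one step: `COC(=O)Oc1ccc(-[c:9]2[n:1][s:3][c:6](=O)[o:8]2)s1>>COC(=O)Oc1ccc([C:9]#[N+:1][S-:3])s1.O=[C:6]=[O:8]`.

The forecaster thought the five-membered ring would fall apart in one kinetic step. As drawn, from left to right, this step is a loss of carbon dioxide from a 1,3,4-oxathiazol-2-one to a nitrile sulfide.

Read the drawing slowly before anything else. The left side holds a five-membered ring with one nitrogen, one sulfur and one oxygen in it. Going round that ring, C9 is bonded to N1, N1 to S3, S3 to C6, C6 to O8, and O8 back to C9. C6 also bears a carbonyl oxygen outside the ring. C9 bears a thiophene ring, and that thiophene carries a methyl carbonate group at its other carbon next to sulfur. Two bonds break as drawn: C9-O8 and S3-C6. On the right, C9 and N1 are drawn with a triple bond, N1 bears a formal plus and S3 a formal minus. C6 and O8 leave as part of carbon dioxide.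

Now the reasoning from those structures alone. The forecaster reasoned that the barrier would come from the cost of stretching two ring bonds before the two fragments could repay it. It thought the delocalization of the ring would have to be given up on the way. The forecaster judged that the nitrile sulfide would be an electron-poor dipole, and it expected the step to be uphill, with the release of a small gas molecule making up for part of that. The thienyl group on C9 should donate electron density into the emerging nitrile sulfide and should ease the barrier somewhat. The forecaster thought the sulfur-carbon bond long and soft, so it expected S3-C6 to be stretched further in absolute terms than C9-O8. It reasoned that the cleavage of C9-O8 would deliver the stable carbonyl fragment and that this bond should also be stretched a good way. The forecaster concluded that both bonds would stretch by comparable fractions, roughly in synchrony. With a step that was expected to be uphill but not severely so, a central transition state was what the forecaster guessed.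

Now the calculation, and the energy comes up at once. Energies are given in free energy (low modes after Grimme, 1 atm) at M06-2X/def2-TZVP//B3LYP-D3(BJ)/def2-SVP in the gas phase, unless something else is named, and a barrier is counted from the reactant at its lowest located minimum.

How high is the climb? The step comes out with a barrier in free energy (low modes after Grimme, 1 atm) above the reactant at its lowest located minimum at M06-2X/def2-TZVP//B3LYP-D3(BJ)/def2-SVP in the gas phase that comes to 37.3 kcal/mol. The blind forecast of 31.0 kcal/mol for the barrier in free energy (low modes after Grimme, 1 atm) above the reactant at its lowest located minimum at M06-2X/def2-TZVP//B3LYP-D3(BJ)/def2-SVP in the gas phase lies 6.3 kcal/mol under the calculated value.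

The far side of the step belongs here too: the calculation has a 3.0 kcal/mol reaction energy in free energy (low modes after Grimme, 1 atm) between the separate, relaxed molecules of the two sides at M06-2X/def2-TZVP//B3LYP-D3(BJ)/def2-SVP in the gas phase.

Then the geometry, one breaking bond at a time. For the carbon-oxygen bond of the ring, the optimised structures show C9-O8 measuring 1.37 Å at the reactant end of the path and C9-O8 measuring 2.05 Å at the transition state. The forecast of 1.95 Å for C9-O8 is 0.10 Å shorter than the calculated value and counts as a hit.

On to the sulfur-carbon bond. The same two structures show S3-C6 measuring 1.79 Å at the reactant end of the path and S3-C6 measuring 2.17 Å at the transition state. The forecast of 2.35 Å for S3-C6 is 0.18 Å longer than the calculated value. The guess that S3-C6 would be stretched further than C9-O8 does not hold: C9-O8 lengthens more.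

The next numbers are of another sort: the charges are IAO charges and the bond orders are of Wiberg's kind, in the IAO basis, at B3LYP-D3(BJ)/def2-SVP.

What do the ring atoms carry? On the sulfur the calculation sets a charge of 0.35 e on S3 at the reactant end of the path beside a charge of 0.11 e on S3 at the transition state. The carbonyl carbon of the ring has a charge of 0.37 e on C6 at the reactant end of the path and a charge of 0.51 e on C6 at the transition state. The ring oxygen has a charge of -0.30 e on O8 at the reactant end of the path and a charge of -0.44 e on O8 at the transition state.

How far have the bonds come at the saddle point? The two breaking bonds appear as C9-O8 with a bond order of 0.27 and S3-C6 with a bond order of 0.54. Beside them stand C9-N1 with a bond order of 2.19 and C6-O8 with a bond order of 1.54. C9-O8 stands at 74% of its change in bond order. S3-C6 stands at 48% of its change in bond order. At the transition state, S3-C6 is less advanced than C9-O8, and the structure has a synchronicity of 0.79 at the transition state. The bonds thus stretch less evenly, and less in synchrony, than the forecaster guessed. The two breaking bonds have made 61% of their change in bond order on average at the transition state. The blind forecast that the transition state would be central does not hold: this is a late transition state.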